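`O=[C:2]1[CH2:3][CH:1]=[CH:8][C@H:6](c2ccc(C(F)(F)F)cc2)[O:4]1>>O=[C:2]=[O:4].FC(F)(F)c1ccc(/[CH:6]=[CH:8]\[CH:1]=[CH2:3])cc1`

`O=[C:2]1[CH2:3][CH:1]=[CH:8][C@H:6](c2ncco2)[O:4]1>>O=[C:2]=[O:4].c1coc(/[CH:6]=[CH:8]\[CH:1]=[CH2:3])n1`

Each of the two reactions drawn here, read from left to right, is a retro-hetero-Diels-Alder loss of carbon dioxide from a 3,6-dihydro-2-pyranone to a diene.

What stays the same in both reactions is the ring: six atoms, five carbons and one oxygen, a cyclic ester with one carbon-carbon double bond in it. Going round from the carbonyl carbon C2, the ring runs through the methylene carbon C3, the alkene carbons C1 and C8, and C6, which carries a hydrogen and the substituent, to the ring oxygen O4, which closes back onto C2. Two bonds break, C3-C2 and C6-O4. C2 departs with its carbonyl oxygen and O4, and O4-C2 rises to a double bond. The remaining four carbons make up a chain in the order C3, C1, C8, C6: C3-C1 rises to a double bond, C8-C6 rises to a double bond, and C1-C8 drops to a single bond.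

The one group that is changed sits on C6, a reacting atom: C6-O4 is one of the two bonds that break. In the 4-(trifluoromethyl)phenyl member that group is a benzene ring with a trifluoromethyl group at the position opposite its link to C6. In the oxazol-2-yl member it is a five-membered ring of three carbons, one nitrogen and one oxygen, joined to C6 through the carbon between the nitrogen and the oxygen. The products of each reaction are carbon dioxide, from those three departing atoms, and a diene with the changed group on its C6 end and a methylene at its C3 end.

All barriers here are electronic energies in the gas phase; no lower barrier is named where the two lie within 1.0 kcal/mol; no structure is optimised anew for either level: the geometries are those of B3LYP-D3(BJ)/def2-SVP; the zero of both barriers is the reactant at its lowest located minimum.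

The barriers at M06-2X/def2-TZVP are 46.5 kcal/mol for the 4-(trifluoromethyl)phenyl member and 47.9 kcal/mol for the oxazol-2-yl member, a gap of 1.4 kcal/mol with the 4-(trifluoromethyl)phenyl member as the lower.

The 4-(trifluoromethyl)phenyl member comes to a barrier of 45.9 kcal/mol at ωB97M-V/def2-TZVP, the oxazol-2-yl member to one of 47.0 kcal/mol, a gap of 1.1 kcal/mol with the 4-(trifluoromethyl)phenyl member as the lower.

Set against M06-2X/def2-TZVP, ωB97M-V/def2-TZVP moves the 4-(trifluoromethyl)phenyl member's barrier by -0.6 kcal/mol and the oxazol-2-yl member's by -0.9 kcal/mol; the gap between the two, counted as the oxazol-2-yl member's barrier less the 4-(trifluoromethyl)phenyl member's, changes from +1.4 kcal/mol to +1.1 kcal/mol, by 0.3 kcal/mol.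

With 387 pairs of 306 reactions of this class counted, a single barrier moves by a median of 1.5 kcal/mol, the gap of a pair by a median of 0.2 kcal/mol, signs left aside; eight of ten gaps stay within 0.4 kcal/mol; among the 255 pairs with a called gap at M06-2X/def2-TZVP the order is the same at ωB97M-V/def2-TZVP for 243, the other way round for none and too close to call for 12; the count takes in this pair too.

If a further pair of this class is in question, the gap at ωB97M-V/def2-TZVP is usually found within 0.4 kcal/mol of the gap at M06-2X/def2-TZVP; against a gap's 0.2 kcal/mol, a barrier's own median move is 1.5 kcal/mol: twice as much or more; these numbers leave aside how near either level comes to the truth.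

Worked on this pair: a move of 0.3 kcal/mol, within the allowance of 0.4 kcal/mol; and the order stands: the lower barrier is the 4-(trifluoromethyl)phenyl member's at M06-2X/def2-TZVP and at ωB97M-V/def2-TZVP.

How often such an estimate holds was counted on some computed cases of the class; for further cases it may hold less often.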